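Read this reaction for its bonds: `O=[N+]([O-])c1ccc([C:2]#[N+:8][CH2-:4])cc1.c1coc([C:1]#[CH:3])n1>>O=[N+]([O-])c1ccc([C:2]2=[N:8][CH2:4][C:1](c3ncco3)=[CH:3]2)cc1`. Two bonds have to be made, C2-C3 and C4-C1, and none has to be cut outright. What are the molecules that carry them? On the left you have `[CH2-][N+]#Cc1ccc([N+](=O)[O-])cc1`, and beside it `C#Cc1ncco1`; on the right stands one product, `O=[N+]([O-])c1ccc(C2=NCC(c3ncco3)=C2)cc1`. As drawn, from left to right, this step is a 1,3-dipolar cycloaddition of a nitrile ylide to an alkyne.

Walk along the ylide with me. Its reacting atoms run C2, N8, C4. C2 is joined to N8 by a triple bond as drawn, N8 bears a formal positive charge, and C4 is a methylene end with a formal negative charge. What sits on C2? A benzene ring, and on that ring, para to C2, a nitro group. And on C4? Two hydrogens and nothing else.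

Now turn to the alkyne. C1 and C3 are joined by a triple bond, and the two carbons carry different things. C3 bears one hydrogen. C1 bears an oxazole ring, attached through the ring carbon that stands between the ring oxygen and the ring nitrogen.

How do the ends pair up as drawn? C2, the carbon with the nitrophenyl group, meets C3, the alkyne carbon with the hydrogen. C4, the methylene end, meets C1, the alkyne carbon with the oxazole ring. Each new bond therefore joins one end of the ylide to one end of the alkyne.

What becomes of the bonds already there? C2-N8 is drawn triple on the left and double on the right. C3-C1 is likewise drawn triple on the left and double on the right. The formal charges on N8 and C4 are gone in the product, while the nitro group stays as it was. Read around the new ring of the product and you pass C2, N8, C4, C1 and C3, then return to C2. The nitrophenyl group is still on C2, the oxazole ring is still on C1, C3 keeps its hydrogen and C4 keeps its two. At the saddle point the reacting atoms form a ring of five atoms.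

Counted from the complex of the two partners, the energies are electronic, at B3LYP-D3(BJ)/def2-SVP in the gas phase; how far a bond has come is measured by the share made of its change in Wiberg bond order from end to end of the path. 8.4 kcal/mol is the barrier, -92.8 kcal/mol the reaction energy. At the saddle point C2-C3 measures 2.44 Å (bond order 0.20) and C4-C1 measures 2.55 Å (bond order 0.16). On the mean the two forming bonds have come 17% of their way at the saddle point; the 207 steps of its class computed alike show a median of 19%, eight of ten between 16% and 20%: this step lies at the lower edge of that span, within a point of its end. Cut in two at their median reaction energy, -86.8 kcal/mol, these steps stand so: the more downhill half has its saddle points at a median of 18%, the other half at 19%: within a point of each other: in this class the two halves do not part; this step is of the more downhill half. Its class beside two others computed alike, in the order of their median reaction energies; each gives that median and the median of how far the bonds have come at the saddle points: this step's class, 207 steps: -86.8 kcal/mol, 19%; a 1,3-dipolar cycloaddition of a nitrile oxide to a carbonyl group, 72 steps: -27.9 kcal/mol, 30%; a ring opening of an aziridine to an azomethine ylide, 51 steps: -1.2 kcal/mol, 58%. Within 3 points of the median of this step's class: there lie eight of ten or more of its steps, and so much a next step of the class has to allow for. At the more reliable ωB97M-V/def2-TZVP the median reaction energy for the 1,3-dipolar cycloaddition of a nitrile oxide to a carbonyl group would be about -38 kcal/mol in place of -27.9 kcal/mol. At ωB97M-V/def2-TZVP the median reaction energy for the ring opening of an aziridine to an azomethine ylide would be about +7 kcal/mol in place of -1.2 kcal/mol, so over half of the steps counted for it are uphill, not downhill.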